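Study note, groups at the reacting atoms as drawn: one molecule carries only hydrogens there, and the other has a benzene ring directly on one alkyne carbon, with a nitro group para on that ring. The reaction: `[CH:9]#[N+:1][NH-:5].O=[N+]([O-])c1ccc([C:7]#[CH:4])cc1>>O=[N+]([O-])c1ccc(-[c:7]2[cH:9][n:1][nH:5][cH:4]2)cc1`. The step drawn here, read from left to right, is a 1,3-dipolar cycloaddition of a nitrile imine to an alkyne.

The nitrile imine `[CH:9]#[N+:1][NH-:5]` is a chain of three atoms, C9, N1 and N5. C9 bears one hydrogen and is triple-bonded to N1. N1 bears no hydrogen and carries the formal plus charge. N5 is single-bonded to N1, bears one hydrogen and carries the formal minus charge. Those two hydrogens are the only substituents on the chain.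

The alkyne `O=[N+]([O-])c1ccc([C:7]#[CH:4])cc1` brings two reacting carbons. C4 is the terminal one and bears one hydrogen. C7 is the internal one and bears the benzene ring. The nitro group is bonded to no reacting atom: it stands on the ring carbon para to the one attached to C7.

Two bonds form, both between the two molecules. C9-C7 forms between the carbon end of the nitrile imine and the ring-bearing alkyne carbon. N5-C4 forms between the nitrogen end and the terminal alkyne carbon. C9-N1 and C7-C4 are each drawn triple in the reactants, and neither is triple in the product.

The product `O=[N+]([O-])c1ccc(-[c:7]2[cH:9][n:1][nH:5][cH:4]2)cc1` is a pyrazole, with a new five-membered ring made of C7, C9, N1, N5 and C4. The benzene ring with its nitro group now hangs on that new ring at C7, C4 and C9 keep one hydrogen each, N5 keeps its hydrogen, and the formal charges on N1 and N5 are gone.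

The geometries come from B3LYP-D3(BJ)/def2-SVP; the barriers, electronic energies in the gas phase, count from the separated molecules. +2.1 kcal/mol: by so much this step's barrier moves from B3LYP-D3(BJ)/def2-SVP, 5.9 kcal/mol, to B3LYP-D3(BJ)/def2-TZVP, 8.0 kcal/mol. The class's own record, 103 steps computed alike: a median move of +2.5 kcal/mol, eight of ten from +2.0 kcal/mol to +3.6 kcal/mol: this step lies inside that span. The barrier at B3LYP-D3(BJ)/def2-SVP with the class's median added came within 1.1 kcal/mol of the barrier at B3LYP-D3(BJ)/def2-TZVP in eight of ten or more of these steps: allow for as much on a next step of the class. Tried on this step: 8.4 kcal/mol expected, 8.0 kcal/mol found at B3LYP-D3(BJ)/def2-TZVP: off by 0.4 kcal/mol, inside the allowance.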